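How high is the barrier of the step below, and how many numbers can that one word stand for?

As drawn, the reaction is `C1[N:2](C)CCC(=O)[C@]21CCN([C@@]12c2cc(ccc2NC1=O)Cl)C.[CH3:3][Cl:1]>>C1(Nc2c(cc(Cl)cc2)[C@]21[C@]1(CCN2C)C[N+:2](C)(CCC1=O)[CH3:3])=O.[Cl-:1]`. N2 is a ring nitrogen carrying a methyl group and two methylene groups. That ring has six members and holds a ketone, and it shares its spiro carbon with a five-membered ring. C3 carries three hydrogens and Cl1. Between the two sides N2-C3 forms and C3-Cl1 breaks, so the product has a formal positive charge on N2, which now bears two methyl groups, beside a chloride anion. The step is a displacement of halide from an alkyl halide by a tertiary amine.

What, then, is the height of the saddle point, in which kind of energy, and above which zero? For a first answer, the scale is gas-phase electronic energy, from the isolated molecules, except where stated. The neural network potential OrbMol v2 produced the energies and coordinates. The step then has a barrier of 27.8 kcal/mol in electronic energy above the isolated molecules. The path began from a single initial conformer.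

Next comes the kind of energy. The free energy here uses the treatment of low modes after Grimme: each vibration's entropy lies between that of a harmonic oscillator and that of a free rotor, the softer the vibration the closer to the rotor, and zero-point energy and enthalpy stay harmonic. In free energy (low modes after Grimme, at 298 K and 1 atm), the barrier counted from the separate molecules stands 12.8 kcal/mol higher than in electronic energy. The step then has a barrier of 40.6 kcal/mol in free energy above the separated molecules.

A second matter is the zero of the count. Two partners offer two zeros: the isolated molecules, and the bound pair that they form. From the partners' complex the electronic barrier is 2.4 kcal/mol higher than from the isolated molecules. The same saddle point carries a barrier of 30.2 kcal/mol in electronic energy above the complex of both partners. Its counterpart is a barrier of 33.9 kcal/mol in free energy above the complex of the two partners. The potential was fitted to ωB97M-V in def2-TZVPD.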